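The bonds at stake in `C[C:8](C)([O:4]O)[CH:2]=[O:9]>>C[C:8]1(C)[O:9][C@@H:2]1[O:4]O` are C2-O4 and C8-O9, which have to be made, and C8-O4, which has to be broken. A class here gathers steps in which the same bonds change; in this step two carbon-oxygen bonds form, a carbon-oxygen bond breaks and a carbon-oxygen double bond becomes a single bond; its fellow members are steps that start from one molecule, from two public data sets, recomputed here. Membership goes by the changing bonds and by which of them share an atom, not by what else the molecule bears; the largest member has 10 non-hydrogen atoms. The reactant is an open-chain aldehyde with four carbon atoms and a hydroperoxy group. C2 is the aldehyde carbon: it bears one hydrogen, is double-bonded to O9 and is joined to C8. C8 is a quaternary carbon: it bears two methyl groups, C2 and O4, the oxygen through which the hydroperoxy group is attached. O9 has C2 as its one neighbour, and O4 is joined to C8 and to the terminal hydroxyl oxygen. In the step C2-O4 forms and C8-O4 breaks, which carries O4 with its hydroxyl oxygen from C8 to C2. C8-O9 forms in the same step, and C2-O9 drops to a single bond. At the saddle point C2, O4, C8 and O9 make up a ring of four atoms. The product is an epoxide whose new ring of three atoms holds C2, C8 and O9. C2 now bears hydrogen, O9, C8 and the hydroperoxy group, and is a stereocentre, drawn as one configuration; C8 now bears its two methyl groups, C2 and O9. Both barriers are electronic energies in the gas phase, counted from the minimum at the reactant end of the path, on geometries from B3LYP-D3(BJ)/def2-SVP. Between B3LYP/def2-SVP and B3LYP-D3(BJ)/def2-SVP this step's barrier moves by +0.2 kcal/mol: from 57.1 kcal/mol to 57.3 kcal/mol. Eight of ten of the 72 steps of its class computed alike show a move between -0.8 kcal/mol and +0.4 kcal/mol, with a median of -0.2 kcal/mol: this step lies inside that span. A small median move, -0.2 kcal/mol: the allowance is what to mind; the barrier at B3LYP-D3(BJ)/def2-SVP of a next step computed alike is estimated by its barrier at B3LYP/def2-SVP with the class's median added, give or take 0.6 kcal/mol: in the class itself that held for eight of ten or more of the steps. Taken as it is, this step's barrier at B3LYP/def2-SVP misses the one at B3LYP-D3(BJ)/def2-SVP by 0.2 kcal/mol; once the median is added the distance is 0.4 kcal/mol (the sum: 56.9 kcal/mol): within the allowance; for this one step adding the median widens the miss. This step is one of the 72 steps counted.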